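`C1CC(C[S@H+:3][SiH2-:1])C1`

Sulfur S3 carries three partners, the hydrogen H3, the silicon Si1 and a methylene group that ties it to a cyclobutane, while Si1 carries two hydrogens besides S3: `C1CC(C[S@H+:3][SiH2-:1])C1>>C1CC(C[S:3][SiH3:1])C1`. The step drawn here, read from left to right, is a shift of a hydrogen from sulfur to silicon in the Lewis adduct of a silylene with a single thiol molecule, the second half of the insertion into the S-H bond, computed in the gas phase. The cyclobutane is a ring of four carbons, with that methylene group as its one substituent. The reactant is drawn with a formal plus charge on S3 and a formal minus charge on Si1, and S3 is marked as a stereocentre. The S3-H3 bond breaks and the Si1-H3 bond forms in the same step. In the product, Si1 bears three hydrogens, the former H3 among them, S3 has two partners, Si1 and the methylene carbon, and both atoms are formally neutral. Every barrier is taken from the reactant at its lowest located minimum; the geometries are those optimised in the gas phase, and a solvent model enters by single-point energies on them; barriers are told in electronic energy, at B3LYP-D3(BJ)/def2-SVP. In the gas phase this step's barrier is 16.2 kcal/mol; in a conductor-like polarizable continuum model of acetonitrile it is 20.7 kcal/mol; that makes a shift of +4.5 kcal/mol. Among the steps counted for the class, 141 in all, the median shift of the barrier is +3.7 kcal/mol; eight of ten lie between +2.8 kcal/mol and +4.6 kcal/mol; this step belongs to those counted and lies within that span. As for a further step of this class, its barrier in the gas phase plus 3.7 kcal/mol stands for the one in the conductor-like model of acetonitrile, the margin being 0.9 kcal/mol, the span's greatest distance from the median; the margin tells how well the one medium's barrier can stand in for the other's, nothing on the continuum model's accuracy. On the present step 16.2 kcal/mol plus 3.7 kcal/mol comes out at 19.9 kcal/mol, beside 20.7 kcal/mol computed in the conductor-like model of acetonitrile; the gap, 0.8 kcal/mol, lies inside the margin; without the 3.7 kcal/mol of the rule the gap is 4.5 kcal/mol.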